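The bond to be broken in `CCO[C@@H:1]1[C:6](=O)[CH:2]=[C:3]1OC>>CCO/[CH:1]=[C:3](/OC)[CH:2]=[C:6]=O` is C6-C1, and no new bond joins atoms that stand apart on the left-hand side; what has to be made are two double bonds from single bonds, C1-C3 and C6-C2, while the double bond C2-C3 drops to a single bond.

As drawn, from left to right, this step is an electrocyclic ring opening of a cyclobutenone to a vinylketene.

The molecule on the left is a cyclobutenone with a four-membered all-carbon ring. Within it, C1 is a stereocentre bearing an ethoxy group and one hydrogen, C3 is an alkene carbon bearing a methoxy group, C2 bears one hydrogen, and C6 is the carbonyl carbon. The molecule on the right is an open-chain vinylketene. Each carbon of its C1-C3 double bond bears an alkoxy oxygen, and as drawn the ethoxy and methoxy groups lie trans across that bond. C6 is the central carbon of the ketene unit, with one double bond to C2 and one to its oxygen. With C6-C1 gone, C1 is a stereocentre on the left-hand side alone: on the right it is a trigonal alkene carbon with its single hydrogen.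

Throughout this class one molecule becomes another; the two reaction energies told here are taken between the reactant and the product, each at its lowest located minimum, as the product side's energy less the reactant side's; a single level serves throughout, B3LYP-D3(BJ)/def2-SVP in the gas phase, for geometries and harmonic frequencies too; each species counts as an ideal gas at 1 atm, 298.15 K. The correction of this step is -1.6 kcal/mol: its reaction energy is 0.3 kcal/mol in electronic energy and -1.3 kcal/mol in free energy. The number of molecules stays the same, so translation and nearly all rotation carry over: the entropy term alone comes to -0.7 kcal/mol; the remaining -0.9 kcal/mol of the correction comes from zero-point energy and thermal enthalpy. Across all classes, over 14,077 computed steps in which one molecule becomes another (none larger than 26 non-hydrogen atoms), 0.0 kcal/mol is the median correction, and from -1.7 kcal/mol to +2.8 kcal/mol lie four in five; without a class to go by, the estimate is the electronic reaction energy itself, give or take 2.8 kcal/mol. Narrowed to this class (919 counted steps) the median correction is -1.8 kcal/mol and four in five fall between -2.7 kcal/mol and -0.9 kcal/mol; this step lies inside that range. On a further step of the class the estimate of the reaction energy in free energy is its electronic reaction energy less 1.8 kcal/mol, give or take 0.9 kcal/mol (how far that range reaches from its median); the margins told here describe the correction's spread, not the reaction energy's accuracy. On this step the coarser rule adds nothing: 0.3 kcal/mol against -1.3 kcal/mol computed, 1.6 kcal/mol apart, inside the coarser rule's margin of 2.8 kcal/mol. The class's rule yields 0.3 kcal/mol less 1.8 kcal/mol, that is -1.5 kcal/mol, and leaves 0.2 kcal/mol to the computed -1.3 kcal/mol: inside the class's margin of 0.9 kcal/mol; the nearer estimate is the class's.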